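The bonds to make and break stand in the atom labels of `COCN=[C:4]=[N:1]C.[O:8]=[CH:6][OH:7]>>COC/N=[C:4](/[NH:1]C)[O:8][CH:6]=[O:7]`: N1-H7 and C4-O8 are new on the product side, and O7-H7 is gone. The step drawn here, read from left to right, is an addition of a carboxylic acid to a carbodiimide over a ring of six, giving the O-acylisourea.

Two molecules stand on the left. The carbodiimide is `C[N:1]=[C:4]=NCOC`: C4 is its central carbon, double-bonded to N1 on one side and to a second nitrogen on the other. N1 carries a methyl group, and the second nitrogen carries a methoxymethyl group. The acid is `[O:8]=[CH:6][OH:7]`, formic acid: C6 bears one hydrogen, O8 is the carbonyl oxygen, and O7 is the hydroxyl oxygen that holds H7. One molecule stands on the right, `C[NH:1]/[C:4](=N/COC)[O:8][CH:6]=[O:7]`, and it contains every atom of both reactants, with no by-product beside it. In this product, N1-C4 drops to a single bond, and N1 carries the former H7 next to its methyl group. On the acid's side, C6-O7 rises to a double bond and O8-C6 drops to a single bond. The two oxygens have traded roles: O8 is now the link between C4 and C6, and O7 is the carbonyl oxygen of the new formate unit.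

In this class two molecules become one; for both reaction energies the reactant side's energy is taken off the product side's: a difference between the separate, relaxed molecules of the two sides; everything here is at B3LYP-D3(BJ)/def2-SVP in the gas phase, the geometries and harmonic frequencies too; free energies are for ideal gases at 298.15 K, each species at 1 atm; the entropy term of a correction is minus that temperature times the change of entropy, so a loss of entropy gives it a plus sign. For this step the calculation gives a reaction energy of -20.0 kcal/mol in electronic energy and of -5.1 kcal/mol in free energy: its correction is +14.9 kcal/mol. Two molecules end as one, so free motion has turned into vibration: the entropy term alone comes to +13.0 kcal/mol; beside the entropy term stands +1.9 kcal/mol of zero-point energy and thermal enthalpy. Over 30,148 computed steps of every class in which two molecules become one (up to 28 non-hydrogen atoms), the corrections centre on a median of +18.1 kcal/mol, with four in five between +16.0 kcal/mol and +19.8 kcal/mol; where no class is known, the rule by the count of molecules serves: add 18.1 kcal/mol to the electronic reaction energy and keep a margin of 2.1 kcal/mol. That count is mostly of cycloadditions, though, and a whole class of any kind can lie outside its margin, often at about 15 kcal/mol. The 71 steps counted for this class have their median correction at +15.3 kcal/mol, and four in five of the corrections lie between +14.6 kcal/mol and +16.4 kcal/mol; the step told here stands inside that range. To estimate the reaction energy in free energy of a further step of this class, add 15.3 kcal/mol to its electronic reaction energy and allow a margin of 1.1 kcal/mol, that range's farthest reach from its median, which covers at least four in five of the counted steps; such a margin covers the correction alone and says nothing of how accurate either reaction energy is. For this step the count of molecules alone leads to -1.9 kcal/mol, the calculation to -5.1 kcal/mol: a gap of 3.2 kcal/mol, outside the count's margin of 2.1 kcal/mol. By the class's rule the estimate is -20.0 kcal/mol plus 15.3 kcal/mol, or -4.7 kcal/mol: a gap of 0.4 kcal/mol to the computed -5.1 kcal/mol, inside that rule's margin of 1.1 kcal/mol; here the class's rule comes nearer.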